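Start with what sits on the reacting atoms. Here is the step as drawn: `COC(=O)C[C:4]#[N+:3][S-:7].c1ccc([C:2]#[CH:8])nc1>>COC(=O)C[c:4]1[n:3][s:7][cH:8][c:2]1-c1ccccn1`. C4 carries a methylene group that leads on to the ester group, and it is triply bonded to N3, which carries a positive charge. N3 in turn carries S7, which has a negative charge. On the alkyne, C2 carries a pyridyl ring and C8 carries a hydrogen. As drawn, from left to right, this step is a 1,3-dipolar cycloaddition of a nitrile sulfide to an alkyne. Two bonds form, C4-C2 and S7-C8. The product `COC(=O)Cc1nscc1-c1ccccn1` holds a five-membered ring.

What would you anticipate from these structures alone? The forecaster reasoned that the saturated carbon would insulate C4 from the ester group. It expected S7 to be the nucleophilic end of the dipole and C4 the electrophilic one. The forecaster thought the pyridyl ring would leave C8 the electron-poor end of the alkyne. It assumed a small gap between the frontier orbitals of the two partners, and it expected the barrier to rest on that gap. For the energy of the whole step, the forecaster reasoned that two sigma bonds and an aromatic ring would replace two pi bonds. That trade should release energy, with the high-energy dipole used up.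

So how high is the climb? Energies are given in electronic energy at ωB97M-V/def2-TZVP//B3LYP-D3(BJ)/def2-SVP in the gas phase, unless something else is named, and a barrier is counted from the separated molecules. The calculation gives a barrier of 4.9 kcal/mol in electronic energy above the separated molecules at ωB97M-V/def2-TZVP//B3LYP-D3(BJ)/def2-SVP in the gas phase. The blind forecast of 11.0 kcal/mol for the barrier in electronic energy above the separated molecules at ωB97M-V/def2-TZVP//B3LYP-D3(BJ)/def2-SVP in the gas phase lies 6.1 kcal/mol over the calculated value.

That is the bare electronic energy, so take the other kinds in turn. Zero-point energy is the vibrational energy that a molecule keeps even at absolute zero. With it included, you have a barrier of 5.7 kcal/mol in electronic energy with zero-point energy above the separated molecules at ωB97M-V/def2-TZVP//B3LYP-D3(BJ)/def2-SVP in the gas phase. And enthalpy? Here the saddle point shows a barrier of 5.3 kcal/mol in enthalpy above the separated molecules at ωB97M-V/def2-TZVP//B3LYP-D3(BJ)/def2-SVP in the gas phase.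

What about free energy? Going from electronic energy to free energy (harmonic, 1 atm) at B3LYP-D3(BJ)/def2-SVP in the gas phase raises the barrier, counted from the separated molecules, by 14.5 kcal/mol. The number to quote is then a barrier of 19.5 kcal/mol in free energy (harmonic, 1 atm) above the separated molecules at ωB97M-V/def2-TZVP//B3LYP-D3(BJ)/def2-SVP in the gas phase. Treat the low modes differently and you read a barrier of 20.1 kcal/mol in free energy (low modes after Grimme, 1 atm) above the separated molecules at ωB97M-V/def2-TZVP//B3LYP-D3(BJ)/def2-SVP in the gas phase. Now switch the standard state. The harmonic treatment gives a barrier of 17.6 kcal/mol in free energy (harmonic, 1 M) above the separated molecules at ωB97M-V/def2-TZVP//B3LYP-D3(BJ)/def2-SVP in the gas phase. The treatment after Grimme gives a barrier of 18.3 kcal/mol in free energy (low modes after Grimme, 1 M) above the separated molecules at ωB97M-V/def2-TZVP//B3LYP-D3(BJ)/def2-SVP in the gas phase.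

Where does the step lead? The path ends with a reaction energy of -81.0 kcal/mol in electronic energy between the minima at the two ends of the path at ωB97M-V/def2-TZVP//B3LYP-D3(BJ)/def2-SVP in the gas phase. The same path shows a reaction energy of -73.6 kcal/mol in electronic energy between the minima at the two ends of the path at B3LYP-D3(BJ)/def2-SVP in the gas phase. The two sides show a reaction energy of -93.0 kcal/mol in electronic energy between the separate, relaxed molecules of the two sides at ωB97M-V/def2-TZVP//B3LYP-D3(BJ)/def2-SVP in the gas phase. The blind forecast of -63.0 kcal/mol for the reaction energy in electronic energy between the separate, relaxed molecules of the two sides at ωB97M-V/def2-TZVP//B3LYP-D3(BJ)/def2-SVP in the gas phase lies 30.0 kcal/mol over the calculated value.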